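Structures first: `C(O)C([C@@H]1[C@@H]2[C@H]([C@H](C)C(=O)O2)[C@@H](O)C[C@@]1(C)[CH:2]=[CH2:1])=C.[N+:6](#[C:3]c1ccc(cc1)F)[O-:5]>>c1cc(ccc1[C:3]1=[N:6][O:5][C@@H:2]([C@]2(C)C[C@@H]([C@H]3[C@H](C)C(O[C@@H]3[C@H]2C(=C)CO)=O)O)[CH2:1]1)F`. The substrate has a vinyl group on a quaternary ring carbon. C2 is the internal vinyl carbon, bonded to that ring carbon, and C1 is the terminal methylene end. The fluorophenyl nitrile oxide is the chain C3, N6, O5, with the aryl ring on C3, a formal plus on N6 and a formal minus on O5. In the reactants C1-C2 is a double bond and C3-N6 a triple bond. In the product C1-C2 is a single bond and C3-N6 a double bond, while C1-C3 and C2-O5 are new bonds. The product carries a new five-membered ring of three carbons, one nitrogen and one oxygen. The second alkene of the substrate, the one bearing the hydroxymethyl group, is drawn the same on both sides.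

Read left to right, the step is a cycloaddition of a nitrile oxide to a terminal alkene.

Then the forecast. The forecaster was given the structures, the bonds that change, the method and what was asked, and no number. The forecaster expected an early transition state, with C1-C3 more advanced than C2-O5. The forecaster reasoned that the quaternary neighbour on C2 should hold O5 slightly farther away, while C1 should be free to approach C3. The forecaster argued that a strongly exothermic step should keep both distances long.

For the barrier, the forecaster reasoned from the case of a simple nitrile oxide and an unactivated terminal alkene. The forecaster thought that the neighbouring quaternary centre should add some cost as the dipole bends and the alkene carbons pyramidalise. The forecaster reasoned that in the gas phase, attractive contact between the aryl ring and the large lactone-bearing framework should favour the transition state. The forecaster concluded that this attraction should outweigh the cost and leave the barrier somewhat below the simple-model value.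

The neural network potential OrbMol v2 gave the energies and structures. The potential imitates ωB97M-V/def2-TZVPD. A small network taught on like steps at the potential's target DFT level corrected both geometries and energies. Values are gas-phase electronic energy, counted from the separated molecules.

The computation yields a barrier of 12.0 kcal/mol. The blind guess of 9.0 kcal/mol for the barrier was 3.0 kcal/mol too low. Over the whole step comes an energy change of -52.0 kcal/mol, between the isolated, relaxed molecules of the two sides. The path began from one initial conformer.

Now the bonds. Bond orders (Wiberg) and charges were computed with GFN2-xTB. The bonds present in the reactants show C1-C2 with a bond order of 1.70 in the transition structure, C3-N6 with a bond order of 2.06 and N6-O5 with a bond order of 1.38. The new bonds show C1-C3 with a bond order of 0.26 and C2-O5 with a bond order of 0.17. On charge, the substrate has given up electron density at the transition state, and the fluorophenyl nitrile oxide has taken up electron density at the saddle point.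

For distances, the product has C1-C3 measuring 1.50 Å in the path's last minimum and a C2-O5 distance of 1.45 Å at the product end of the path. The carbon-carbon contact in the optimised saddle point comes out as a C1-C3 distance of 2.18 Å at the saddle point. The guess of 2.24 Å for C1-C3 turned out 0.06 Å too long. For the carbon-oxygen contact, the calculation finds C2-O5 measuring 2.32 Å in the transition state. The guess of 2.42 Å for C2-O5 lay 0.10 Å too long. The drawing leaves out a hydrogen bond from a hydroxyl hydrogen of the substrate to O5, present at the start.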